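Let us put on the board what the forecaster could see, and what not. It could see the two reactants, `C#[CH:9]` and `C[N:1](O)[C:6](=O)O`, and the two products, `C#[C:9][N:1](C)O` and `O=[CH:6]O`. It was told which bonds change: C9-H9 breaks and N1-C6 breaks, while C6-H9 forms and N1-C9 forms. It knew the method and the medium. It saw no geometry of the saddle point and no energy.

We read the drawing for ourselves. H9 sits on the alkyne carbon C9. N1 carries a methyl group, a hydroxyl group and the carboxyl carbon C6. In the products N1 is bonded to C9, and the former H9 is bonded to C6. The reacting atoms N1, C6, H9 and C9 form a ring of four atoms at the transition state.

Now the forecaster's argument. The forecaster reasoned that two sigma bonds swap partners inside one tight ring, with no catalyst and no relay to help. It thought that a closed-shell exchange of this kind has poor orbital overlap, so the barrier should be very high. The forecaster argued that the bond between N1 and C6 has amide-like conjugation and that the bond from an alkyne carbon to hydrogen is very strong. It reasoned further that hydrogen would have to arrive at a carbonyl carbon with hydride-like or radical-like character, while an acetylenic hydrogen should be protic if anything. That mismatch, in the forecaster's view, would add to the cost.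

On the geometry, the forecaster pictured the heavy-atom bond as largely broken, with the formyl-type fragment nearly detached and the hydrogen sitting between the two carbons. It therefore expected N1-C6 to be stretched a great deal and C9-H9 to be stretched substantially. The forecaster concluded that strongly elongated breaking bonds would mean a late transition state.

The RGD1 data set reports no path followed from this saddle point at a DFT level; it assigned the saddle point to this reaction with a trained classifier. The saddle point and the energies are the set's: electronic energies at B3LYP-D3/TZVP in the gas phase, each side as the set optimised it, each molecule on its own. Ours, at B3LYP-D3(BJ)/def2-SVP on the set's geometries, are the bond orders (Wiberg, IAO basis) and the IAO charges.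

We take the breaking bonds one at a time, and we begin with the bond to hydrogen. The optimised saddle point has C9-H9 at 1.26 Å at the transition state. On that length, the forecast of 1.40 Å for C9-H9 was 0.14 Å too long, which counts as a hit. Next we look at the heavy-atom bond, where the structure shows N1-C6 at 1.89 Å. The forecast of 2.10 Å for N1-C6 was 0.21 Å too long.

The forming bonds complete the ring. The same geometry has C6-H9 at 1.56 Å and N1-C9 at 1.45 Å.

How far has each bond come in bond order? For the two breaking bonds: C9-H9 has made 41% of its change in bond order, and N1-C6 has made 61% of its change in bond order. For the two forming bonds: C6-H9 has made 32% of its change in bond order, and N1-C9 has made 79% of its change in bond order. Setting the bonds at nitrogen against those at hydrogen, at the transition state, C9-H9 is less advanced than N1-C9, and N1-C6 is further along than C6-H9 at the transition state. Over the whole ring, the four forming and breaking bonds have made 53% of their change in bond order on average at the transition state. As to where the saddle point lies between the two sides, the blind forecast that the transition state would be late does not hold: the saddle point is central.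

That leaves the energies. Between the two sides the calculation finds a reaction energy of 18.0 kcal/mol. For the way back we write down a reverse barrier above the separate products that comes to 61.5 kcal/mol. In the forward direction the saddle point stands at a barrier above the separate reactants that comes to 79.5 kcal/mol. For this height, the blind forecast of 95.0 kcal/mol for the barrier was 15.5 kcal/mol too high. A second calculation, at the more reliable ωB97M-V/def2-TZVP//B3LYP-D3(BJ)/def2-SVP and with each molecule at its lowest located minimum, gives this step a forward barrier of 89.2 kcal/mol.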